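Here is what the forecaster saw: `O=[C:6]1[CH:5]=[CH:9][C@:1]1(F)C(F)F>>O=[C:6]=[CH:5]/[CH:9]=[C:1](/F)C(F)F`. As drawn, from left to right, this step is an electrocyclic ring opening of a cyclobutenone to a vinylketene.

The forecaster thought straight away of the bond between the carbonyl carbon and the fully substituted carbon. Read the drawing with me. C1 carries a fluorine and a difluoromethyl group, and it is bonded to the carbonyl carbon C6 in a four-membered ring. C6-C1 breaks. C6-C5 rises to a double bond, C9-C1 rises to a double bond, and C5-C9 drops to a single bond.

What should the groups on C1 do? The forecaster reasoned that they must rotate in opposite senses. The forecaster inferred from the product that the fluorine would turn outward and the difluoromethyl group inward. The forecaster judged the outward turn of a fluorine to be the electronically favoured sense, since its lone pairs should donate into the breaking bond. The inward group should add a small penalty, though a second fluorine turning inward would cost more. You would therefore expect a barrier somewhat under that of the unsubstituted cyclobutenone, with the inward group giving a little back.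

And the transition state? The forecaster expected the product to be a conjugated vinylketene, with a moderate release of energy. The forecaster concluded that the transition state would be central, with the ring already twisted and the ketene not yet linear. The forecaster pictured a stretched C6-C1 bond at that point, partway between ring and open chain.

Now you can turn to the calculation. What follows is electronic energy at ωB97M-V/def2-TZVP on geometries from B3LYP-D3(BJ)/def2-SVP in the gas phase wherever nothing else is named, with each barrier counted from the reactant at its lowest located minimum. The path has a single stage.

How high is the climb? The calculation gives a barrier in electronic energy above the reactant at its lowest located minimum at ωB97M-V/def2-TZVP//B3LYP-D3(BJ)/def2-SVP in the gas phase that comes to 27.2 kcal/mol. The blind forecast of 25.0 kcal/mol for the barrier in electronic energy above the reactant at its lowest located minimum at ωB97M-V/def2-TZVP//B3LYP-D3(BJ)/def2-SVP in the gas phase was 2.2 kcal/mol too low.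

For the balance of the whole step, you have a reaction energy in electronic energy between the separate, relaxed molecules of the two sides at ωB97M-V/def2-TZVP//B3LYP-D3(BJ)/def2-SVP in the gas phase that comes to -1.3 kcal/mol.

How far does the ring bond stretch? The optimised structures have C6-C1 at 1.58 Å at the reactant end of the path and C6-C1 at 2.14 Å at the transition state. The forecast of 2.12 Å for C6-C1 was 0.02 Å too short, which counts as a hit.

Next, look at the electrons. Charges are IAO charges and bond orders are Wiberg bond orders in the IAO basis, at B3LYP-D3(BJ)/def2-SVP. On the carbonyl end of the breaking bond, the calculation places 0.36 e on C6 at the reactant end of the path and 0.39 e on C6 at the transition state. On the end that bears the fluorine, you find 0.22 e on C1 at the reactant end of the path and 0.15 e on C1 at the transition state.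

How far have the bonds come at the saddle point? The computed structure has a C6-C1 bond order of 0.37, beside a C6-C5 bond order of 1.32. The remaining pair shows a C9-C1 bond order of 1.31 and a C5-C9 bond order of 1.45. C6-C1 stands at 62% of its change in bond order. The blind forecast that the transition state would be central does not hold: this is a late transition state.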